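How high is the barrier of `C[O-:9].C[CH2:1][N+:7](C)(C)C>>C[O:9][CH2:1]C.C[N:7](C)C`, and what does its transition state look like?

Let us take this slowly, and begin with what the forecaster could see. The forecaster saw the structures, the bonds that change, the level, the medium and what was asked. It saw no number of the calculation. You and I will start from the same drawing.

The step drawn here, read from left to right, is a bimolecular nucleophilic substitution at an onium salt by an anion.

Partner A is `C[O-:9]`, which bears O9, and partner B is `C[CH2:1][N+:7](C)(C)C`, which bears C1 and N7.

Read the drawing atom by atom. O9 bears one methyl group and the formal negative charge. N7 bears the formal positive charge and four carbon groups: three methyl groups and the ethyl group. C1 is the methylene carbon of that ethyl group, joined to a methyl group and to N7. In the step, O9-C1 forms and C1-N7 breaks. The products are `CCOC` and `CN(C)C`, and both are neutral as drawn.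

Now the forecaster's reasoning. The forecaster pictured O9 attacking C1 from the side opposite N7. The forecaster reasoned that an anion and a cation giving two neutral molecules should leave the separated ions well stabilized in a polar continuum. It judged the oxygen a strong nucleophile. It thought the ammonium group a decent leaving group of no special merit. The forecaster concluded that the barrier would be typical of anionic substitution on an ammonium salt. For the geometry, the forecaster expected O9-C1 to be stretched beyond its product length. It expected C1-N7 to be stretched beyond its normal length. The forecaster argued that a strong nucleophile and a quite exothermic step should place the transition state on the reactant side. It concluded that the position would be early.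

Now for what the calculation gives. We take the geometry now and leave the energy for the end.

The path has a single stage.

Begin with the bond that breaks. The path opens with C1-N7 measuring 1.53 Å at the reactant end of the path. The optimised structure then has C1-N7 measuring 1.99 Å at the transition state. For this bond, the forecast of 2.10 Å for C1-N7 turned out 0.11 Å too long, which counts as a hit.

Turn now to the bond that forms. The path closes with O9-C1 measuring 1.42 Å at the product end of the path, against O9-C1 measuring 2.12 Å at the transition state. The forecast of 2.05 Å for O9-C1 turned out 0.07 Å too short, which counts as a hit.

Lengths are one way to follow the two bonds, and bond orders are another. The bond orders are of Wiberg's kind, in the IAO basis and the charges are IAO charges, at B3LYP-D3(BJ)/ma-def2-SVP (with p functions on hydrogen). The optimised structure carries an O9-C1 bond order of 0.33 at the transition state and a C1-N7 bond order of 0.47. Counted as progress, O9-C1 stands at 32% of its change in bond order, and C1-N7 stands at 49% of its change in bond order. The two forming and breaking bonds have made 41% of their change in bond order on average, with a synchronicity of 0.80 at the transition state. On the position of the saddle point along the path, the blind forecast that the transition state would be early does not hold: the saddle point is central.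

Now we can go on to the energy. Unless something else is named, barriers are counted from the separated molecules and given in free energy (low modes after Grimme, 1 atm), in a conductor-like polarizable continuum model of acetonitrile, at ωB97M-V/def2-TZVP//B3LYP-D3(BJ)/ma-def2-SVP (with p functions on hydrogen); the geometries were optimised in that medium too.

The orbitals of the separate partners come next. The calculation places the HOMO of partner A at -4.8 eV at B3LYP-D3(BJ)/ma-def2-SVP (with p functions on hydrogen) and the LUMO of partner B at 0.0 eV at B3LYP-D3(BJ)/ma-def2-SVP (with p functions on hydrogen). Beside these stand the HOMO of partner B at -10.1 eV at B3LYP-D3(BJ)/ma-def2-SVP (with p functions on hydrogen) and the LUMO of partner A at 0.6 eV at B3LYP-D3(BJ)/ma-def2-SVP (with p functions on hydrogen). The gap from the HOMO of partner A to the LUMO of partner B at B3LYP-D3(BJ)/ma-def2-SVP (with p functions on hydrogen), 4.9 eV, is smaller than the gap from the HOMO of partner B to the LUMO of partner A at B3LYP-D3(BJ)/ma-def2-SVP (with p functions on hydrogen), 10.7 eV.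

What does it cost to bring the two partners into their transition-state shapes, and what comes back from their contact? The 0.2 kcal/mol of electronic energy to distort partner A, the 27.2 kcal/mol of electronic energy to distort partner B and the electronic interaction energy of -11.8 kcal/mol between them add up to the barrier of 15.6 kcal/mol in electronic energy above the separated molecules at B3LYP-D3(BJ)/ma-def2-SVP (with p functions on hydrogen) in a conductor-like polarizable continuum model of acetonitrile.

Between the two sides of the step lies a reaction energy of -32.4 kcal/mol between the separate, relaxed molecules of the two sides, in free energy (low modes after Grimme, 1 atm) at ωB97M-V/def2-TZVP//B3LYP-D3(BJ)/ma-def2-SVP (with p functions on hydrogen) in a conductor-like polarizable continuum model of acetonitrile.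

That leaves your first question, the height of the barrier. The calculation arrives at a barrier that comes to 23.3 kcal/mol above the separated molecules, in free energy (low modes after Grimme, 1 atm) at ωB97M-V/def2-TZVP//B3LYP-D3(BJ)/ma-def2-SVP (with p functions on hydrogen) in a conductor-like polarizable continuum model of acetonitrile. The blind forecast of 22.0 kcal/mol for the barrier in free energy (low modes after Grimme, 1 atm) above the separated molecules at ωB97M-V/def2-TZVP//B3LYP-D3(BJ)/ma-def2-SVP (with p functions on hydrogen) in a conductor-like polarizable continuum model of acetonitrile turned out 1.3 kcal/mol too low, which counts as a hit.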